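Start at the reactant end of the path, where the drawing shows two separate molecules and the reaction reads `CCOC(=O)[C:1]#[N+:7][O-:9].C1CC1[C:6]#[CH:5]>>CCOC(=O)[c:1]1[n:7][o:9][c:6](C2CC2)[cH:5]1`.

On the left stands `CCOC(=O)[C:1]#[N+:7][O-:9]`. Its carbon C1 carries the ethyl ester group and is joined by a triple bond to N7. N7 bears a formal positive charge and is joined by a single bond to O9, which bears a formal negative charge. The other molecule, `[CH:5]#[C:6]C1CC1`, has a triple bond between C5 and C6: C6 bears the cyclopropyl ring, and C5 is the terminal carbon with its hydrogen. The product, `CCOC(=O)[c:1]1[cH:5][c:6](C2CC2)[o:9][n:7]1`, shows which connections must be made. C1-C5 forms, O9-C6 forms, and these two new bonds close a five-membered ring of C1, N7, O9, C6 and C5. The ester group stays on C1, and the cyclopropyl ring stays on C6, which is now joined to O9.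

As drawn, from left to right, this step is a 1,3-dipolar cycloaddition of a nitrile oxide to an alkyne.

Two conventions hold throughout. The level is B3LYP-D3(BJ)/def2-SVP in the gas phase, the energies are given in electronic energy and a barrier is counted from the complex of the two partners, unless something else is named. The bond orders are of Wiberg's kind, in the IAO basis.

The atoms to watch are the two pairs that the drawing joins, C1 with C5 and O9 with C6. At 3% of the stretch of the path in which the bonds change, the electronic energy at B3LYP-D3(BJ)/def2-SVP in the gas phase is 9.5 kcal/mol above the complex of the two partners, with C1-C5 at 2.40 Å (bond order 0.10), O9-C6 at 2.72 Å (0.06).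

How high is the barrier on this path? The calculation gives an 11.9 kcal/mol barrier at B3LYP-D3(BJ)/def2-SVP in the gas phase, in electronic energy, above the complex of the two partners. Beside it stands a 15.4 kcal/mol barrier at ωB97M-V/def2-TZVP//B3LYP-D3(BJ)/def2-SVP in the gas phase, in electronic energy, above the complex of the two partners.

Where on the path does the transition state lie? The transition state comes at 18% of the stretch of the path in which the bonds change.

And how far have the bond changes come there? Judged by how far the bond changes have come at the transition state, 17% on average (under 40% early, over 60% late), the transition state is early; the per cent of the stretch says where it lies on the way, which is another measure.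

Do the two new bonds change together, or one after the other? Along the path C1-C5 changes before O9-C6. Each bond has its own mark on the stretch: C1-C5 has made half of its change by 35% of the stretch of the path in which the bonds change, and O9-C6 has made half of its change by 63% of that stretch. Along the path the bonds change in one stage.

Now turn once more to C1-C5 and O9-C6, the two bonds that close the ring. At 75% of the stretch of the path in which the bonds change, the electronic energy at B3LYP-D3(BJ)/def2-SVP in the gas phase is 37.0 kcal/mol below the complex of the two partners, with C1-C5 at 1.50 Å (bond order 1.08), O9-C6 at 1.89 Å (0.71). At 75% of that stretch the path is not yet at its end: the energy there lies 41.8 kcal/mol above the minimum at the product end of the path. The step has a reaction energy of -78.8 kcal/mol at B3LYP-D3(BJ)/def2-SVP in the gas phase, in electronic energy, between the minima at the two ends of the path.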